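Let us start at the board with what the drawing gives us: `Br[C:2]#[N+:6][O-:3].CCO[C:7](C)=[CH2:8]>>CCO[C@@:7]1(C)[C:2](Br)=[N:6][O:3][CH2:8]1`. On the left, C2 carries a bromine and is triply bonded to N6, and N6 carries O3. On the right, C7 carries a methyl group and an ethoxy group, and C8 is the plain methylene end of the double bond to C7.

As drawn, from left to right, this step is a 1,3-dipolar cycloaddition of a nitrile oxide to an alkene.

Partner A is `[O-:3][N+:6]#[C:2]Br`, which bears C2, O3 and N6, and partner B is `[CH2:8]=[C:7](C)OCC`, which bears C7 and C8. We need two new bonds, C2-C7 and O3-C8. In the drawn product C7-C8 drops to a single bond and C2-N6 drops to a double bond. The product is a five-membered ring, and C7 now bears the ethoxy group, the methyl group, C2 and C8.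

From the structures alone, the forecaster reasoned that this pairing was mismatched. It judged C8 to be the nucleophilic end of partner B and C2 to be the electrophilic end of partner A. It reasoned that joining C2 to the substituted carbon C7 would cost something in orbital matching. The bromine on C2 should still keep the dipole reactive, and the forecaster put the barrier on that footing. The forecaster expected C2-C7 to lag. It reasoned that O3-C8, going to the small methylene end, would be further along at the transition state. C2-C7 should therefore be the longer of the two contacts there, and O3-C8 the shorter.

We go to the saddle point, which the calculation locates with a single imaginary frequency of 391i cm-1. The path runs in one stage. The optimised structure has 2.25 Å for C2-C7 and 2.31 Å for O3-C8 at the transition state. The guess that C2-C7 would be the longer of the two contacts did not hold. The forecast of 2.35 Å for C2-C7 turned out 0.10 Å too long, which counts as a hit. Turning to the oxygen end, the forecast of 2.15 Å for O3-C8 turned out 0.16 Å too short. At the other end of the path we find C2-C7 measuring 1.53 Å at the product end of the path and O3-C8 measuring 1.44 Å.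

How far has each new bond come? Here by bond order is meant the Wiberg bond order in the IAO basis, by charge the IAO charge, at B3LYP-D3(BJ)/def2-SVP. The bond order of C2-C7 at the transition state, 0.27, and that of O3-C8, 0.25, are about the same. The blind forecast that O3-C8 would be further along than C2-C7 at the transition state stays open: the calculation does not settle it. The two forming bonds have made 27% of their change in bond order on average at the transition state, and the saddle point is early. Inside partner A we read a C2-N6 bond order of 2.03 at the transition state and an O3-N6 bond order of 1.38.

Which partner gives electrons? Partner B has given up 0.13 e of charge at the transition state, and partner A has taken up 0.13 e of charge at the transition state.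

Now the height of the climb. What follows is electronic energy at ωB97M-V/def2-TZVP on geometries from B3LYP-D3(BJ)/def2-SVP in the gas phase, with each barrier counted from the complex of the two partners, wherever nothing else is named. The calculation gives a barrier of 19.5 kcal/mol in electronic energy above the complex of the two partners at ωB97M-V/def2-TZVP//B3LYP-D3(BJ)/def2-SVP in the gas phase. The blind forecast of 17.0 kcal/mol for the barrier in electronic energy above the complex of the two partners at ωB97M-V/def2-TZVP//B3LYP-D3(BJ)/def2-SVP in the gas phase turned out 2.5 kcal/mol too low.

What does it cost to bend each partner into shape? The electronic distortion energy of partner B at B3LYP-D3(BJ)/def2-SVP in the gas phase, 7.5 kcal/mol, is smaller than that of partner A, 21.5 kcal/mol. Across the gap between the two distorted partners stands an electronic interaction energy of -18.3 kcal/mol between the two distorted partners at the transition state at B3LYP-D3(BJ)/def2-SVP in the gas phase.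

And where does the step end? The path closes with a reaction energy of -49.4 kcal/mol in electronic energy between the minima at the two ends of the path at ωB97M-V/def2-TZVP//B3LYP-D3(BJ)/def2-SVP in the gas phase.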